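In `[H]/N=[C:1](/N)[C:9](=C=C)/[C-:2]=[O+:7]\[H]>>[H]/N=[C:1](/N)[C:2]([OH:7])=[C:9]=C=C`, with C2-C1 to be made and C1-C9 to be broken, what barrier does the step carry? This step is classed by the bonds that change in it: a carbon-carbon bond forms, a carbon-carbon bond breaks, a carbon-carbon single bond becomes a double bond and a carbon-oxygen double bond becomes a single bond; the other members are steps that start from one molecule, taken from a public data set and computed anew, that share this pattern. The sorting looks at the changing bonds and at which of them share an atom, at nothing beyond in the molecule; the members hold up to 10 non-hydrogen atoms. In the reactant, C1 is the carbon of an amidine group: it bears a doubly bonded nitrogen with its hydrogen and an amino nitrogen, and its third neighbour is C9. C9 holds C2 by a single bond and an unlabelled carbon by a double bond, and that carbon is doubly bonded in turn to a terminal methylene, giving an allene unit. C2 carries a formal negative charge and a double bond to O7, and O7 carries a formal positive charge and a hydrogen. The two bonds named share C1: this carbon, with both nitrogens on it, passes from C9 to the adjacent C2. In the same step C2-O7 drops to a single bond and C2-C9 rises to a double bond. At the saddle point C1, C2 and C9 form a ring of three atoms, with O7 outside it. The product carries no formal charges: C2 bears the amidine group through C1, a hydroxy group at O7 and a double bond to C9, and C9 lies within a run of four carbons linked by three consecutive double bonds. On geometries from B3LYP-D3(BJ)/def2-SVP throughout: electronic energies in the gas phase, with barriers from the minimum at the reactant end of the path. The barrier of this step: 32.7 kcal/mol at B3LYP-D3(BJ)/def2-SVP; 36.0 kcal/mol at ωB97M-V/def2-TZVP; the move, +3.3 kcal/mol. For that change the class's median is +2.4 kcal/mol over 62 steps computed alike; eight of ten lie between +0.4 kcal/mol and +3.7 kcal/mol; this step lies inside that span. The barrier at ωB97M-V/def2-TZVP of a next step computed alike is estimated by its barrier at B3LYP-D3(BJ)/def2-SVP with the class's median added, give or take 2.0 kcal/mol: in the class itself that held for eight of ten or more of the steps. If nothing is added, this step's barrier at B3LYP-D3(BJ)/def2-SVP is 3.3 kcal/mol off the one at ωB97M-V/def2-TZVP; the sum with the median, 35.1 kcal/mol, is 0.9 kcal/mol off, within the allowance. This step is itself among the 62 steps counted.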